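`COC(=O)[C:4]1=[C:5](c2ccccc2F)[N:6](C)[C:9](=[O:7])[C:10]1=[O:2]>>COC(=O)[C:4](/[C:5](c1ccccc1F)=[N:6]/C)=[C:10]=[O:2].[C-:9]#[O+:7]`

`COC(=O)[C:4]1=[C:5](C2OCCO2)[N:6](C)[C:9](=[O:7])[C:10]1=O>>COC(=O)[C:4](/[C:5](C1OCCO1)=[N:6]/C)=[C:10]=O.[C-:9]#[O+:7]`

Read from left to right, both reactions drawn here are of one class: each is a loss of carbon monoxide from a pyrrole-2,3-dione to an imidoylketene.

The group on C5 is the single change between the two drawings. In the 2-fluorophenyl member, C5 carries a benzene ring with fluorine on the ring carbon next to the point of attachment. In the 1,3-dioxolan-2-yl member, C5 carries a saturated five-membered ring, bonded through the carbon that stands between its two oxygens. The rest of the starting material is the same in both. A five-membered ring runs through C4, C5, N6, C9 and C10, with a double bond between C4 and C5. N6 bears a methyl group, C4 bears a methyl ester, and C9 and C10 are both carbonyl carbons, with O7 on C9.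

In each reaction two bonds break, N6-C9 and C9-C10, and the ring opens. C9 leaves with O7 as carbon monoxide. N6-C5 rises to a double bond, C4-C5 drops to a single bond, C10-C4 rises to a double bond, and C9-O7 rises to a triple bond. The changed group sits on C5: no bond to C5 breaks, both of its ring bonds change order, and it stands next to N6, an end of the breaking N6-C9. The other product is an open-chain imidoylketene: C10 keeps its oxygen, C4 keeps the ester, N6 keeps its methyl group and C5 keeps the varied group.

Gaps of 1.0 kcal/mol or less are left uncalled; both kinds of energy rest on the geometries computed at B3LYP-D3(BJ)/def2-SVP, and the harmonic frequencies are computed there too; the two barriers have the same kind of zero: the reactant at its lowest located minimum; the level and the medium stay the same throughout: B3LYP-D3(BJ)/def2-SVP, in the gas phase; the free energies are for 298.15 K, each molecule taken as an ideal gas at 1 atm. The 2-fluorophenyl member's barrier stands at 45.4 kcal/mol and the 1,3-dioxolan-2-yl member's at 48.0 kcal/mol in electronic energy; the 2-fluorophenyl member's is the lower by 2.6 kcal/mol. In free energy, the 2-fluorophenyl member has a barrier of 41.1 kcal/mol and the 1,3-dioxolan-2-yl member one of 44.0 kcal/mol: the two lie 2.9 kcal/mol apart, and the 2-fluorophenyl member has the lower barrier. Between electronic energy and free energy the two barriers move by -4.3 kcal/mol (the 2-fluorophenyl member) and -4.0 kcal/mol (the 1,3-dioxolan-2-yl member): the gap (the 1,3-dioxolan-2-yl member's barrier less the 2-fluorophenyl member's) goes from +2.6 kcal/mol to +2.9 kcal/mol and so moves by 0.3 kcal/mol. Taking the counted pairs of the class together, 202 pairs of 139 reactions, the same change of the kind of energy moves a barrier by 4.6 kcal/mol in the median and a pair's gap by 0.3 kcal/mol, sizes without sign; eight of ten gaps move by 0.8 kcal/mol or less; where the gap is called in electronic energy, in 139 pairs, the order holds in free energy in 133, turns in none and is too close to call in 6; this pair is one of those counted. If a further pair of this class is in question, take the gap in electronic energy as the estimate of the gap in free energy, usually to within 0.8 kcal/mol; against a gap's 0.3 kcal/mol, a barrier's own median move is 4.6 kcal/mol: twice as much or more; what is counted is what the change of the kind of energy does to a pair's gap, not the error of the harmonic treatment. This pair's gap moves by 0.3 kcal/mol, within the allowance of 0.8 kcal/mol; the order of the two holds, with the 2-fluorophenyl member the lower in electronic energy as in free energy.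

How often such an estimate holds was counted on some computed cases of the class; for further cases it may hold less often.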